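Bonds to make and break in `[H]/N=[CH:2]\[C@H:8](C)C/[C:3](N)=[N:9]/N>>[H]/N=[CH:2]\[N:9](N)[C@:3]1(N)C[C@H:8]1C`: C8-C3 and C2-N9 form, C8-C2 breaks, and C3-N9 drops to a single bond. This step is classed by the bonds that change in it: a carbon-carbon bond forms, a carbon-nitrogen bond forms, a carbon-carbon bond breaks and a carbon-nitrogen double bond becomes a single bond; the other members are steps that start from one molecule, taken from a public data set and computed anew, that share this pattern. For the class it counts which bonds change and which of them share an atom, nothing else in the molecule; no member has more than 10 non-hydrogen atoms.

The reactant is one open chain, running from C2 through C8 and a methylene carbon to C3 and on to N9. C2 is the carbon of an imine group at the end of the chain: it carries one hydrogen and a double bond to a nitrogen that bears a hydrogen of its own. C8 is a stereocentre, with one hydrogen and a methyl group beside C2 and the methylene carbon. C3 bears an amino group and is doubly bonded to N9, and N9 bears a second amino group. At the saddle point the reacting atoms C2, C8, C3 and N9 form a ring of four atoms. New in the product is a three-membered carbon ring made of C3, C8 and the methylene carbon. C3 is now a stereocentre in that ring, bearing its amino group and N9. C8 is a ring carbon with its hydrogen and methyl group. N9 now has three single bonds, to C3, to C2 and to its amino group, and the imine group of C2 hangs on N9.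

The two barriers are taken from the minimum at the reactant end of the path; one level serves throughout, B3LYP-D3(BJ)/def2-SVP in the gas phase, for geometries and harmonic frequencies too; in this class one molecule passes through the saddle point. The energy that vibrations keep at absolute zero, the zero-point energy, differs between starting point and saddle point: that difference is added to the electronic barrier. This step's barrier: 72.7 kcal/mol in electronic energy, 70.0 kcal/mol with zero-point energy; the correction is -2.7 kcal/mol. Four in five of 99 counted steps of the class show a correction from -3.3 kcal/mol to -1.5 kcal/mol, median -2.4 kcal/mol; this step's correction lies inside that range. A margin of 0.9 kcal/mol around the electronic barrier less 2.4 kcal/mol took in at least four in five of these steps: keep it for a further step. The rule's answer for this step is 70.3 kcal/mol, the calculated barrier 70.0 kcal/mol; they part by 0.3 kcal/mol: inside the margin. On the same geometries the more reliable ωB97M-V/def2-TZVP gives this step an electronic barrier of 80.1 kcal/mol.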